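`C/[N+:5]([O-:4])=[CH:3]/c1ccccc1F.C/[CH:8]=[CH:1]\C=O`

C3 of `C/[N+:5]([O-:4])=[CH:3]/c1ccccc1F` carries a phenyl ring with a fluorine beside the point of attachment, and N5 next to it carries a methyl group and O4, with a formal positive charge on N5 and a formal negative charge on O4. C1 of `C/[CH:8]=[CH:1]\C=O` carries the formyl group, C8 carries a methyl group, and the two groups stand cis across the C8-C1 double bond.

What happens to these atoms? As drawn, the step is `C/[N+:5]([O-:4])=[CH:3]/c1ccccc1F.C/[CH:8]=[CH:1]\C=O>>C[N:5]1[O:4][C@@H:1](C=O)[C@@H:8](C)[C@@H:3]1c1ccccc1F`.

As drawn, from left to right, this step is a 1,3-dipolar cycloaddition of a nitrone to an alkene.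

C3-C8 forms and O4-C1 forms, and this closes a five-membered ring of C3, C8, C1, O4 and N5. C3-N5 drops to a single bond, and C8-C1 drops to a single bond. The transition state is endo, with formyl as the reference group, and s-cis.

What might the structures alone lead one to guess? The forecaster reasoned that O4 on C1 and C3 on C8 would be the pairing less favoured by polarity, so the barrier should lie above that of the other regioisomer. It reasoned that conjugation of the nitrone with the aryl ring would raise the cost further. The reaction energy should be negative because two sigma bonds would form from a pi bond and a dipole. Lost aryl conjugation and the cis methyl and formyl groups should temper it.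

How high is the barrier? For the numbers, unless the sentence names something else, read every energy as electronic energy at ωB97M-V/def2-TZVP on geometries from B3LYP-D3(BJ)/def2-SVP in the gas phase and every barrier as measured from the separated molecules. The calculation gives a barrier of 13.1 kcal/mol above the separated molecules, in electronic energy at ωB97M-V/def2-TZVP//B3LYP-D3(BJ)/def2-SVP in the gas phase. The blind forecast of 16.5 kcal/mol for the barrier in electronic energy above the separated molecules at ωB97M-V/def2-TZVP//B3LYP-D3(BJ)/def2-SVP in the gas phase turned out 3.4 kcal/mol too high.

What becomes of that barrier in other kinds of energy? Zero-point energy is the first addition, and with it comes a barrier of 14.4 kcal/mol above the separated molecules, in electronic energy with zero-point energy at ωB97M-V/def2-TZVP//B3LYP-D3(BJ)/def2-SVP in the gas phase. The thermal terms then give a barrier of 13.9 kcal/mol above the separated molecules, in enthalpy at ωB97M-V/def2-TZVP//B3LYP-D3(BJ)/def2-SVP in the gas phase. Next stands the free energy, with a barrier of 27.8 kcal/mol above the separated molecules, in free energy (harmonic, 1 atm) at ωB97M-V/def2-TZVP//B3LYP-D3(BJ)/def2-SVP in the gas phase. The treatment of the low modes brings a barrier of 28.5 kcal/mol above the separated molecules, in free energy (low modes after Grimme, 1 atm) at ωB97M-V/def2-TZVP//B3LYP-D3(BJ)/def2-SVP in the gas phase. The standard state of a free energy for dissolved molecules is the fixed reference concentration to which every species is referred. On that footing the harmonic treatment has a barrier of 26.0 kcal/mol above the separated molecules, in free energy (harmonic, 1 M) at ωB97M-V/def2-TZVP//B3LYP-D3(BJ)/def2-SVP in the gas phase. The low-mode treatment has a barrier of 26.6 kcal/mol above the separated molecules, in free energy (low modes after Grimme, 1 M) at ωB97M-V/def2-TZVP//B3LYP-D3(BJ)/def2-SVP in the gas phase.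

What do other levels make of the same geometries? The barrier in electronic energy above the separated molecules in the gas phase, always with the saddle point and the minima on both sides as optimised at B3LYP-D3(BJ)/def2-SVP, comes to 8.6 kcal/mol at B3LYP-D3(BJ)/def2-SVP, 9.4 kcal/mol at M06-2X/6-31G(d), 14.9 kcal/mol at M06-2X/def2-TZVP, 9.3 kcal/mol at ωB97X-D/def2-SVP and 13.1 kcal/mol at ωB97M-V/def2-TZVP. Taking the shifts one at a time, set against B3LYP-D3(BJ)/def2-SVP, M06-2X/6-31G(d)//B3LYP-D3(BJ)/def2-SVP moves the barrier, counted from the separated molecules, by 0.8 kcal/mol: the two values count as about the same; both barriers are in electronic energy in the gas phase. Then, set against B3LYP-D3(BJ)/def2-SVP, M06-2X/def2-TZVP//B3LYP-D3(BJ)/def2-SVP raises the barrier, counted from the separated molecules, by 6.3 kcal/mol; both barriers are in electronic energy in the gas phase. Lastly, set against B3LYP-D3(BJ)/def2-SVP, ωB97X-D/def2-SVP//B3LYP-D3(BJ)/def2-SVP moves the barrier, counted from the separated molecules, by 0.7 kcal/mol: the two values count as about the same; both barriers are in electronic energy in the gas phase.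

Where does the step lead? The step carries a -29.3 kcal/mol reaction energy between the separate, relaxed molecules of the two sides, in electronic energy at ωB97M-V/def2-TZVP//B3LYP-D3(BJ)/def2-SVP in the gas phase. The blind forecast of -25.0 kcal/mol for the reaction energy in electronic energy between the separate, relaxed molecules of the two sides at ωB97M-V/def2-TZVP//B3LYP-D3(BJ)/def2-SVP in the gas phase turned out 4.3 kcal/mol too high. The path shows a -16.7 kcal/mol reaction energy between the minima at the two ends of the path, in electronic energy at ωB97M-V/def2-TZVP//B3LYP-D3(BJ)/def2-SVP in the gas phase. The same path carries a -5.5 kcal/mol reaction energy between the minima at the two ends of the path, in electronic energy at B3LYP-D3(BJ)/def2-SVP in the gas phase.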